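`C[C:6]([C-:4](C#N)[N+:2](c1cccc([N+](=O)[O-])c1)=[CH2:3])=[O:1]`

What happens to the barrier of this ring closure when the group on N2 is changed?

Let us begin at the one position that varies, the group on N2, where five groups are tried: 3-nitrophenyl, 3-methoxyphenyl, 4-acetylphenyl, 3-(trifluoromethyl)phenyl and 4-nitrophenyl. The rest of the molecule stays as it is from member to member, and the atom labels carry over unchanged. Take the 3-nitrophenyl member as drawn, with its reacting atoms labelled: `C[C:6]([C-:4](C#N)[N+:2](c1cccc([N+](=O)[O-])c1)=[CH2:3])=[O:1]>>C[C:6]1=[C:4](C#N)[N:2](c2cccc([N+](=O)[O-])c2)[CH2:3][O:1]1`.

Read the left side slowly. N2 carries a formal plus charge and a double bond to C3, a methylene end. N2 is also joined to C4, which carries a formal minus charge and a cyano group. C4 is joined to C6, and C6 bears a methyl group and a double bond to O1. That gives an open chain of five atoms, O1, C6, C4, N2 and C3, with the oxygen at one end and the methylene carbon at the other. The reaction joins these two ends: C3-O1 is the new bond, and it closes the ring.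

Now read the right side. The product holds a five-membered ring of one nitrogen, one oxygen and three carbons. C4-C6 rises to a double bond, N2-C3 drops to a single bond and C6-O1 drops to a single bond, and the formal charges on N2 and C4 are gone. All five members share this drawing at the reacting atoms.

What differs, then, and where does it sit? Each group on N2 is a phenyl ring joined to N2 through one ring carbon, and the substituent on that ring stands outside the chain of reacting atoms. The members fall into two sets by the place of that substituent. In 3-nitrophenyl, 3-methoxyphenyl and 3-(trifluoromethyl)phenyl it stands two ring bonds from the ring carbon on N2, as in `[CH2:3]=[N+:2](c1cccc(OC)c1)[C-:4](C#N)[C:6](C)=[O:1]`. In 4-acetylphenyl and 4-nitrophenyl it stands three ring bonds from that carbon, directly across the ring, as in `[CH2:3]=[N+:2](c1ccc([N+](=O)[O-])cc1)[C-:4](C#N)[C:6](C)=[O:1]`. The nitro group appears in both sets, and that pair differs in nothing except the place of the group. The acetyl group of 4-acetylphenyl is a second carbonyl group, out on the phenyl ring; O1 remains the oxygen on C6.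

That leaves three things to ask. How high is the barrier in each member? Does the reaction energy change from member to member along with it? And how long is the forming C3-O1 at the transition state?

Start with the climb itself. What follows is electronic energy at ωB97M-V/def2-TZVP on geometries from B3LYP-D3(BJ)/def2-SVP in the gas phase, with each barrier counted from the reactant at its lowest located minimum, wherever nothing else is named. In rising order of the barrier in electronic energy above the reactant at its lowest located minimum at ωB97M-V/def2-TZVP//B3LYP-D3(BJ)/def2-SVP in the gas phase: the 3-nitrophenyl member, 4.1 kcal/mol, and the 4-nitrophenyl member, 4.2 kcal/mol, and the 3-(trifluoromethyl)phenyl member, 4.4 kcal/mol, and the 3-methoxyphenyl member, 4.6 kcal/mol, and the 4-acetylphenyl member, 4.6 kcal/mol, about the same. Between them these five values span a range of 0.5 kcal/mol between the lowest and the highest value of the barrier in electronic energy above the reactant at its lowest located minimum at ωB97M-V/def2-TZVP//B3LYP-D3(BJ)/def2-SVP in the gas phase in the series.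

Now the reaction energies, from the open chain to the closed ring. In rising order of the reaction energy in electronic energy between the reactant and the product, each at its lowest located minimum at ωB97M-V/def2-TZVP//B3LYP-D3(BJ)/def2-SVP in the gas phase: the 4-nitrophenyl member, -15.0 kcal/mol; the 3-nitrophenyl member, -13.8 kcal/mol, and the 3-(trifluoromethyl)phenyl member, -13.6 kcal/mol, and the 4-acetylphenyl member, -13.2 kcal/mol, about the same; the 3-methoxyphenyl member, -12.1 kcal/mol. Put the two lists side by side and read them yourself, group by group.

One quantity remains, the new bond at the transition state. For any talk of how far bonds have come, by bond order is meant the Wiberg bond order in the IAO basis, at B3LYP-D3(BJ)/def2-SVP. Among the groups with the substituent two ring bonds from the carbon on N2, the optimised structures have a C3-O1 distance of 2.11 Å at the transition state of the 3-nitrophenyl member, a C3-O1 distance of 2.05 Å at the transition state of the 3-methoxyphenyl member and a C3-O1 distance of 2.09 Å at the transition state of the 3-(trifluoromethyl)phenyl member. With the substituent directly across the ring, the calculation finds a C3-O1 distance of 2.10 Å at the transition state of the 4-acetylphenyl member and a C3-O1 distance of 2.14 Å at the transition state of the 4-nitrophenyl member.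

Where on the path does that place the saddle point? The transition state is early in all five members.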